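At the reactant end of the path, before any bond has started to change, the step stands as drawn: `[CH:9]#[N+:6][S-:5].C[CH:3]=[CH2:2]>>C[C@H:3]1[CH:9]=[N:6][S:5][CH2:2]1`. On the left are two small molecules. The one written as `[CH:9]#[N+:6][S-:5]` is a chain of three heavy atoms, C9, N6 and S5. C9 carries one hydrogen and is triply bonded to N6. N6 bears a formal positive charge, and S5, at the other end of the chain, bears a formal negative charge and has no further substituent. The partner, `C[CH:3]=[CH2:2]`, is propene. C3 and C2 are joined by a double bond; C2 is a methylene end with two hydrogens, and C3 carries one hydrogen and the methyl group. As drawn, from left to right, this step is a 1,3-dipolar cycloaddition of a nitrile sulfide to an alkene.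

For a synthetic chemist the drawing already gives the connections to make: the two ends of the three-atom chain have to be joined to the two ends of the double bond. Two bonds form. C9-C3 is a new bond between two carbons. S5-C2 is a new bond between sulfur and carbon. C3-C2 drops to a single bond, and C9-N6 drops to a double bond. Every atom of both partners stays in the product.

The methyl group is the only substituent on either partner other than hydrogen. It stands on C3, and C3 is the alkene carbon that takes C9. The sulfur end of the chain takes the unsubstituted methylene end, C2. At the other new bond, C9 brings just its hydrogen, with N6 next to it.

The product is a five-membered ring. Going round it from C3, the atoms are C9, N6, S5 and C2, and C2 closes back onto C3. C9 keeps its hydrogen and has a double bond to N6. S5 has two single bonds, one to N6 and one to C2, and neither N6 nor S5 has a formal charge in the product. C3 now carries its hydrogen, the methyl group, C9 and C2, and it is drawn as a stereocentre of one defined configuration. C2 is a ring methylene bonded to sulfur.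

At B3LYP-D3(BJ)/def2-SVP in the gas phase: electronic energies, counted from the complex of the two partners; a bond's progress is the share made of its change in Wiberg bond order between the path's two ends. 10.2 kcal/mol is the barrier, -41.4 kcal/mol the reaction energy. The saddle point in numbers: C9-C3 2.25 Å (bond order 0.27) and S5-C2 2.82 Å (bond order 0.24). The 410 steps of its class, computed alike, have a median of 27% for how far the two forming bonds have come at the saddle point, and eight of ten lie between 22% and 32%; here it is 26% on the mean: this step lies inside that span. Cut in two at their median reaction energy, -33.6 kcal/mol, these steps part so: the more downhill half has its saddle points at a median of 26%, the other half at 29%: in this class the bonds have come less far at the saddle points of the more downhill steps; this step is of the more downhill half. Beside two other classes computed alike, from the most downhill on, each with its median reaction energy and the median of how far the bonds have come at its saddle points: this step's own class, 410 steps: -33.6 kcal/mol, 27%; 251 steps of the kind a [2+2] cycloaddition of two ketenes to a 4-alkylidene beta-lactone (the diketene type): -30.8 kcal/mol, 33%; 409 steps of the kind a retro-hetero-Diels-Alder loss of carbon dioxide from a 3,6-dihydro-2-pyranone to a diene: -0.4 kcal/mol, 53%. In this step's class the bonds have come within 5 points of the class's median in eight of ten or more of the steps: so much to allow for on a next step of the class; less far the more downhill that next step is. On the same geometries the more reliable ωB97M-V/def2-TZVP puts this step's reaction energy about 7 kcal/mol lower than B3LYP-D3(BJ)/def2-SVP does, which would make it about -48 kcal/mol. At ωB97M-V/def2-TZVP the median reaction energy for this step's class would be about -44 kcal/mol in place of -33.6 kcal/mol.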